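The methyl member: `C/[CH:3]=[CH:2]/[CH2:1][B:7](Cl)Cl>>C[C@@H:3]([CH:2]=[CH2:1])[B:7](Cl)Cl`. The cyanomethyl member: `N#CC/[CH:3]=[CH:2]/[CH2:1][B:7](Cl)Cl>>N#CC[C@H:3]([CH:2]=[CH2:1])[B:7](Cl)Cl`. One class holds both reactions shown: taken from left to right as drawn, either one is a 1,3-borotropic shift of an allylboron compound.

Both reactions share one set of reacting atoms: the carbon chain C1, C2, C3 and the boron atom B7, which bears two chlorine atoms on each side. On the left-hand side of the methyl member and of the cyanomethyl member stands an allylboron compound in which the methylene carbon C1 bears boron. On the right-hand side stands its isomer, in which C3 bears boron and C1 is a terminal methylene end. The bond B7-C3 forms and B7-C1 breaks; C1-C2 rises to a double bond and C2-C3 drops to a single bond. The one changed group is the substituent on C3: a methyl group in the methyl member, a cyanomethyl group in the cyanomethyl member. On both sides it sits directly on C3, an atom whose bonds change, and on the right-hand side it shares that atom with B7. The cyano group stands on the methylene carbon attached to C3.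

Reaction energies are ranked with their signs, the more negative being the lower, and not ranked at 1.0 kcal/mol or less apart; both reaction energies are defined alike: the difference between the reactant and the product, each at its lowest located minimum, with the left-hand side subtracted; the level B3LYP-D3(BJ)/def2-SVP and the gas phase are common to the four reaction energies; the structures of reactants and products were optimised once, at B3LYP-D3(BJ)/def2-SVP, and their harmonic frequencies come from that level too; the conditions behind a free energy are an ideal gas at 1 atm for each molecule, and 298.15 K. The methyl member has a reaction energy of 3.2 kcal/mol in electronic energy, the cyanomethyl member one of 1.7 kcal/mol; the cyanomethyl member's reaction energy is the lower of the two, by 1.5 kcal/mol. Taken in free energy, the reaction energy is 3.6 kcal/mol in the methyl member's case and 2.8 kcal/mol in the cyanomethyl member's; with a difference of 0.8 kcal/mol no lower member is named. The cyanomethyl member's reaction energy less the methyl member's equals the energy of an exchange on paper, in which the cyanomethyl member's reaction runs forwards and the methyl member's backwards. The step from electronic energy to free energy changes the reaction energy of the methyl member by +0.4 kcal/mol and that of the cyanomethyl member by +1.1 kcal/mol; the difference was -1.5 kcal/mol and becomes -0.8 kcal/mol: a change of 0.7 kcal/mol. In this class, where 128 pairs of 93 reactions are counted, the median sizes are 0.7 kcal/mol for the shift of a reaction energy and 1.3 kcal/mol for the change of a difference; in eight pairs out of ten the change stays at 2.0 kcal/mol or less; 103 pairs can be ranked in electronic energy, and in free energy the ranking is unchanged in 96, reversed in none and lost, as too close, in 7; this pair is one of the pairs counted for the class. Looking ahead to the next pair of this class, the difference in electronic energy is kept as the estimate in free energy, with 2.0 kcal/mol either way covering eight cases out of ten; the ranking is kept in 96 of 103 ranked pairs; single reaction energies are shifted no more than differences in this class: 0.7 kcal/mol against 1.3 kcal/mol in the median; agreement between the two settings is counted; the accuracy of the harmonic treatment is a separate matter. This pair's own difference changes by 0.7 kcal/mol between the two settings, within the rule's 2.0 kcal/mol; in electronic energy the lower reaction energy belongs to the cyanomethyl member; in free energy the call is too close.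

How often such an estimate holds was counted on some computed cases of the class; for further cases it may hold less often.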